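Drawn reaction, groups first: in `C[Si](C)(C)Oc1ccc[c:2](-[c:7]2[n:8][o:3][c:1](=O)[o:5]2)c1>>C[Si](C)(C)Oc1ccc[c:2]([N:8]=[C:7]=[O:5])c1.O=[C:1]=[O:3]` the aryl carbon C2 carries the heterocycle through C7, and a trimethylsilyloxy group sits on the benzene ring meta to C2. As drawn, from left to right, this step is a loss of carbon dioxide from a dioxazolone to an isocyanate (the Lossen type).

The reactant `C[Si](C)(C)Oc1ccc[c:2](-[c:7]2[n:8][o:3][c:1](=O)[o:5]2)c1` is a single neutral molecule, and no atom in the drawing has a formal charge. The heterocycle is a five-membered ring of two carbons, two oxygens and one nitrogen. Going round it: C7 is bonded to N8 and O5 inside the ring and to C2 outside it; N8 is bonded to O3; O3 and O5 both sit on C1, and C1 also bears an exocyclic carbonyl oxygen that has no label. So N8 carries no substituent of its own, and the aryl group on C7 is the one group on the ring apart from that carbonyl oxygen. Both ring neighbours of C2 are unsubstituted aromatic carbons, and one of these lies between C2 and the carbon bearing the silyl-linked oxygen. The trimethylsilyloxy group stands on none of the bonds that change.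

Three bonds break: C2-C7, N8-O3 and C1-O5. One new bond forms, C2-N8, which moves the aryl group from carbon onto nitrogen. C7-O5 rises to a double bond, giving the chain of N8, C7 and O5 in the isocyanate `C[Si](C)(C)Oc1ccc[c:2]([N:8]=[C:7]=[O:5])c1`, where N8 now bears C2. O3-C1 rises to a double bond, and C1 departs as carbon dioxide `O=[C:1]=[O:3]`, bearing O3 and the unlabelled oxygen.

Electronic energies in the gas phase, barriers from the reactant at its lowest located minimum; both levels on geometries from B3LYP-D3(BJ)/def2-SVP. This step's barrier reads 42.8 kcal/mol at B3LYP/def2-SVP and 42.5 kcal/mol at B3LYP-D3(BJ)/def2-SVP, a move by -0.3 kcal/mol. Eight of ten of the 213 steps of its class computed alike show a move between -0.6 kcal/mol and -0.2 kcal/mol, with a median of -0.3 kcal/mol: this step lies inside that span. The class's median move, -0.3 kcal/mol, is small: what counts on a next step of this class computed alike is the allowance: the barrier at B3LYP/def2-SVP with the median added came within 0.3 kcal/mol of the barrier at B3LYP-D3(BJ)/def2-SVP in eight of ten or more of these steps. For this step the sum is 42.5 kcal/mol and the barrier at B3LYP-D3(BJ)/def2-SVP 42.5 kcal/mol: 0.0 kcal/mol apart, within the allowance; taken as it is, the barrier at B3LYP/def2-SVP misses that at B3LYP-D3(BJ)/def2-SVP by 0.3 kcal/mol; this step is itself among the 213 steps counted.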